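`CC(=O)OC[CH2:3][S:5][S@:4](C(C)(C)C)=[O:1]>>CC(=O)OC[CH:3]=[S:5].CC(C)(C)[S:4][OH:1]`

`CC(C)(C)[S@:4](=[O:1])[S:5][CH2:3]c1cc(F)cc(F)c1>>CC(C)(C)[S:4][OH:1].Fc1cc(F)cc([CH:3]=[S:5])c1`

As drawn, from left to right, either reaction is a syn elimination of a thiosulfinate over five centres, giving a thiocarbonyl compound and a sulfenic acid.

What stays the same in both reactions is the thiosulfinate end of the molecule. S4 carries a tert-butyl group, is drawn with a double bond to O1, and is joined by a single bond to S5. S5 is joined to C3, a carbon with two hydrogens, one of which is H3. The atoms that react are C3, H3, O1, S4 and S5 in the acetoxymethyl member and in the 3,5-difluorophenyl member alike.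

O1 takes H3 from C3: the H3-O1 bond forms and the H3-C3 bond breaks. The S5-S4 bond breaks in the same step. C3-S5 rises to a double bond, and S4-O1 drops to a single bond.

The one group that is changed stands directly on C3, the carbon whose bond to H3 breaks. In the acetoxymethyl member this group is a methylene carbon bound through oxygen to an acetyl group. In the 3,5-difluorophenyl member it is a benzene ring bound directly to C3, with fluorine atoms at positions three and five, counted from the ring carbon attached to C3.

C3 and S5 end up in a thioaldehyde that still carries the changed group. S4, O1 and H3 end up with the tert-butyl group in the sulfenic acid, the same molecule from both reactions.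

The kind of energy and the medium stay the same throughout: electronic energy, in the gas phase; two barriers that lie 1.0 kcal/mol or less apart count as too close to call; the geometries come from B3LYP-D3(BJ)/def2-SVP for both levels; both members' barriers are counted from the reactant at its lowest located minimum.

At B3LYP-D3(BJ)/def2-SVP the barrier is 18.9 kcal/mol for the acetoxymethyl member and 14.5 kcal/mol for the 3,5-difluorophenyl member: the two lie 4.4 kcal/mol apart, and the 3,5-difluorophenyl member has the lower barrier.

The acetoxymethyl member comes to a barrier of 27.5 kcal/mol at ωB97M-V/def2-TZVP, the 3,5-difluorophenyl member to one of 23.9 kcal/mol: the 3,5-difluorophenyl member has the lower barrier, by 3.6 kcal/mol.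

The barriers move by +8.6 kcal/mol for the acetoxymethyl member and by +9.4 kcal/mol for the 3,5-difluorophenyl member between B3LYP-D3(BJ)/def2-SVP and ωB97M-V/def2-TZVP; the gap between the two, counted as the 3,5-difluorophenyl member's barrier less the acetoxymethyl member's, changes from -4.4 kcal/mol to -3.6 kcal/mol, by 0.8 kcal/mol.

For the 79 pairs counted in this class, which 61 reactions make up, the same change of level moves a barrier by 10.8 kcal/mol in the median and a pair's gap by 0.7 kcal/mol, sizes without sign; eight of ten gaps move by 1.3 kcal/mol or less; among the 40 pairs with a called gap at B3LYP-D3(BJ)/def2-SVP the order is the same at ωB97M-V/def2-TZVP for 30, the other way round for 1 and too close to call for 9; this pair is one of those counted.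

For a further pair of this class, take the gap at B3LYP-D3(BJ)/def2-SVP as the estimate of the gap at ωB97M-V/def2-TZVP, usually to within 1.3 kcal/mol; a single barrier is another matter: its median move, 10.8 kcal/mol, is at least twice the gap's, 0.7 kcal/mol; the 1.3 kcal/mol comes from the spread of the gaps' moves and says nothing of the error of either level.

With 0.8 kcal/mol, the move of this pair's gap lies within the allowance of 1.3 kcal/mol; the pair's order holds: the 3,5-difluorophenyl member has the lower barrier at B3LYP-D3(BJ)/def2-SVP and at ωB97M-V/def2-TZVP.

How often such an estimate holds was counted on some computed cases of the class; for further cases it may hold less often.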